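In `c1c(cccc1)CCc1c[nH]c(=O)c2c1[n:4]cnc2.[CH3:3][Br:9]>>c1cccc(c1)CCc1c[nH]c(=O)c2c1[n+:4](cnc2)[CH3:3].[Br-:9]`, the reacting atoms are N4, a ring nitrogen of the substrate that bears no hydrogen, and C3, the methyl carbon of the bromomethane, which carries Br9. A second ring nitrogen lies one carbon away from N4. Next to N4 stands a ring-fusion carbon, and that carbon is bonded to the ring carbon bearing the phenylethyl chain. The carbonyl group stands in the fused ring. N4-C3 forms and C3-Br9 breaks; in the products N4 bears a positive formal charge and Br9 is a bromide anion. The change drawn is an SN2 attack on an alkyl halide by a pyridine-type nitrogen.

The forecaster reasoned that charge separation between neutral partners would be poorly rewarded. It expected the second ring nitrogen and the fused ring to make N4 a weaker nucleophile than a simple pyridine nitrogen, which would add to the barrier. The methylene of the chain was thought to add a further penalty near the incoming methyl group. The forecaster argued that the polarizable bicyclic system would offset part of this by stabilizing the developing charges. It reasoned that the ion pair would lie high in energy. The forecaster pictured a late transition state, with C3-Br9 strongly stretched and N4-C3 fairly short but clearly longer than the final bond.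

Charges and Wiberg bond orders are those of GFN2-xTB. The reference lengths are C3-Br9 at 1.94 Å at the reactant end of the path and N4-C3 at 1.48 Å at the path's product end. The saddle point has lengths of 1.89 Å for N4-C3 and 2.51 Å for C3-Br9 at the saddle. On the forming bond, the forecast of 2.00 Å for N4-C3 proved 0.11 Å too long. The guess of 2.45 Å for C3-Br9 was 0.06 Å too short. The same structure carries an N4-C3 bond order of 0.44 beside a C3-Br9 bond order of 0.48. Which partner gives electrons? The substrate has given up charge at the transition state, and the bromomethane has taken up charge at the transition state.

How high is the step? The origin of both energies and geometries is the neural network potential OrbMol v2. Gas-phase electronic energy is meant, counted from the separated molecules, unless said otherwise. The step has a barrier of 32.1 kcal/mol. The blind guess of 25.0 kcal/mol for the barrier turned out 7.1 kcal/mol too low. One starting conformer lies behind the barrier. The potential approximates ωB97M-V with def2-TZVPD.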